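How high is the barrier for the step `c1ccc2c(NC(=O)CN2C(c2cc(-c3ccccc3)cc([c:5]2)OC[CH:3]=[CH2:7])=O)c1>>c1cc2NC(CN(c2cc1)C(c1cc(cc2[c:5]1[C@H:3]([CH2:7])CO2)-c1ccccc1)=O)=O`, and how long is the new bond at its transition state?

Let us begin with the drawing. C5 is a carbon of the benzene ring, and it carries the unpaired electron. On one side it has the carbon bearing the amide carbonyl, and on the other the carbon bearing the allyloxy oxygen. C3 is the inner alkene carbon of that allyl group, and C7 is its terminal methylene. Just one bond forms, C3-C5, while C7-C3 becomes single, and in the product the unpaired electron sits on C7.

Read left to right, the step is a five-membered ring closure by an aryl radical on an allyl group.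

The forecaster reasoned that an aryl radical should be very reactive, because its unpaired electron has no delocalization to lose. A carbon-carbon sigma bond gained at the cost of an alkene pi bond should make the step strongly exothermic. The transition state should then be early, with a forming bond that would remain long. The forecaster judged that the electronic barrier should be small. The forecaster argued that freezing the rotations in the tether would add to the free energy barrier.

Now the geometry. The new bond shows C3-C5 at 2.41 Å at the saddle, against C3-C5 at 1.52 Å at the path's product end. For the alkene bond, the calculation yields C7-C3 measuring 1.32 Å at the reactant end, C7-C3 at 1.34 Å at the transition state and C7-C3 at 1.48 Å at the path's product end. The blind forecast of 2.31 Å for C3-C5 in the transition state is 0.10 Å shorter than the calculated value.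

That leaves the energies. Barriers count from the path's first minimum, in gas-phase free energy (low modes treated after Grimme, at 298 K and 1 atm). The source of both geometries and energies is OrbMol v2 (a neural network potential). The ring closure faces a barrier that comes to 1.5 kcal/mol. For the balance of the step, the computation shows a reaction energy of -35.7 kcal/mol between the path's two minima. The blind forecast of 6.5 kcal/mol for the barrier lies 5.0 kcal/mol over the calculated value. The barrier rests on one initial conformer. The potential was trained to match ωB97M-V/def2-TZVPD.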